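Bonds to make and break in `CC(=O)c1ccc([C:1](=[CH2:7])[N-:3][N+:2]#[C:9]C)cc1>>CC(=O)c1ccc([C:1]2=[N:3][N:2]=[C:9](C)[CH2:7]2)cc1`: the two ends of the open chain join as C9-C7 forms, C1-C7 drops to a single bond, N3-C1 rises to a double bond, C9-N2 drops from a triple to a double bond, and no pair of atoms comes apart.

Note on the reactant: it is neutral overall but carries two formal charges, minus on N3 and plus on N2, on neighbouring nitrogens in the middle of the chain. One end of the chain is C7, a methylene end with two hydrogens and nothing else on it. The other end is C9, which carries a methyl group. C1 stands next to C7 and carries a benzene ring, and that ring has an acetyl group at the position para to C1. The acetyl group is the only other functional group in the molecule.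

The product has no formal charges and holds one new five-membered ring, with both nitrogens in it. What is new at the reacting atoms: C7 is a ring methylene bonded to C1 and C9, C9 has its methyl group and a double bond to N2, and C1 has its benzene ring and a double bond to N3.

For this reaction's class there is a card (the numbers of one class's reactions, counted together), made from 36 reactions that we computed ourselves; as drawn, each is a 1,5-electrocyclisation of an N-vinyl nitrile imine; these reactions all start from an N-vinyl nitrile imine with methyl on the nitrile carbon and a group on the vinyl carbon that bears nitrogen. At ωB97M-V/def2-TZVP//B3LYP-D3(BJ)/def2-SVP in the gas phase, all energies are electronic; a barrier counts from the minimum at the reactant end of the path. The card's median barrier is 14.4 kcal/mol, and eight of ten of its barriers lie between 12.4 kcal/mol and 15.4 kcal/mol. How far the median of the others carries as an estimate, the members show: left out in turn and given it, they are missed by 0.9 kcal/mol on the mean; for 86% of them it lies within two kcal/mol. The other members' median gives this reaction 14.3 kcal/mol. This reaction's own calculation finds a barrier of 14.5 kcal/mol. Among the card's barriers this one lies inside the span that holds eight of ten. The estimate came out 0.2 kcal/mol too low, a miss smaller than the card's mean error of 0.9 kcal/mol. At the saddle point, C9-C7 measures 2.40 Å to 2.48 Å in eight of ten of the card's reactions, 2.42 Å by the card's estimate and 2.41 Å in the calculation.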